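`C=CC[N+:9](=[CH2:5])[O-:6].C1CC1[CH:8]=[CH2:7]>>C=CC[N:9]1[CH2:5][C@H:8](C2CC2)[CH2:7][O:6]1`

`C=CC[N+:9](=[CH2:5])[O-:6].COC[CH:8]=[CH2:7]>>C=CC[N:9]1[CH2:5][C@@H:8](COC)[CH2:7][O:6]1`

Read from left to right, both reactions drawn here are of one class: each is a 1,3-dipolar cycloaddition of a nitrone to an alkene.

In both reactions the nitrone is the same molecule: a methylene carbon C5 double-bonded to a positively charged nitrogen N9, which also carries the negatively charged oxygen O6 and an allyl group. The alkene of that allyl group stays untouched throughout. The partner in each case is a terminal alkene, with a bare methylene end C7 and a carbon C8 that carries one hydrogen and one substituent. Two new bonds form: C5-C8 joins the nitrone carbon to the substituted alkene carbon, and O6-C7 joins the nitrone oxygen to the methylene end. C5-N9 drops to a single bond, and C8-C7 drops to a single bond. The one group that is changed sits on C8, an atom that takes one of the new bonds. The cyclopropyl member has a three-membered carbon ring joined straight to C8; the methoxymethyl member has a methylene joined to C8, with a methoxy group on that methylene. Each product is a saturated five-membered ring running N9, C5, C8, C7, O6, with nitrogen and oxygen bonded to each other, the allyl group still on N9 and the member's group still on C8.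

Either member's barrier starts from the separated molecules; both kinds of energy rest on the geometries computed at B3LYP-D3(BJ)/def2-SVP, and the harmonic frequencies are computed there too; at 1.0 kcal/mol or less a gap counts as too close to call; the level and the medium stay the same throughout: B3LYP-D3(BJ)/def2-SVP, in the gas phase; the free energies are for 298.15 K, each molecule taken as an ideal gas at 1 atm; from two separated molecules a barrier in free energy also counts the free motion that is lost when the two move as one at the saddle point, which the electronic energy leaves out.

The barriers in electronic energy are 9.1 kcal/mol for the cyclopropyl member and 5.3 kcal/mol for the methoxymethyl member; the gap is 3.8 kcal/mol, and the lower barrier is the methoxymethyl member's.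

In free energy the calculation gives 23.8 kcal/mol for the cyclopropyl member and 21.2 kcal/mol for the methoxymethyl member; between the two lies a gap of 2.6 kcal/mol, the methoxymethyl member being the lower.

The cyclopropyl member's barrier moves by +14.7 kcal/mol from electronic energy to free energy, the methoxymethyl member's by +15.9 kcal/mol; the methoxymethyl member's barrier less the cyclopropyl member's makes a gap of -3.8 kcal/mol before the change and of -2.6 kcal/mol after, a move of 1.2 kcal/mol.

For the 211 pairs counted in this class, which 286 reactions make up, the median size of a barrier's move is 14.6 kcal/mol, that of a gap's move 0.5 kcal/mol; 0.8 kcal/mol or less is the move of eight gaps in ten; the order that is called in electronic energy, in 136 pairs, stands in free energy in 116, is turned round in none and is too close to call in 20; the count takes in this pair too.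

With a further pair of the class in view, what the gap is in electronic energy serves as the estimate in free energy, and eight of ten stay within 0.8 kcal/mol of that; against a gap's 0.5 kcal/mol, a barrier's own median move is 14.6 kcal/mol: twice as much or more; how true the harmonic treatment is lies outside these numbers.

This pair's own move of the gap, 1.2 kcal/mol, lies beyond the 0.8 kcal/mol that covers eight cases of ten; the methoxymethyl member has the lower barrier in electronic energy and in free energy alike: the order holds.

How often such an estimate holds was counted on some computed cases of the class; for further cases it may hold less often.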